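`C1C[C:9](=[O+:4][O-:3])C1.CC(C)(C)[SH:1]`

Which of C9-S1, O3-H1 and S1-H1 have to be made and which broken in `C1C[C:9](=[O+:4][O-:3])C1.CC(C)(C)[SH:1]>>CC(C)(C)[S:1][C:9]1([O:4][OH:3])CCC1`?

As drawn, from left to right, this step is an addition of the S-H bond of a single thiol molecule across a carbonyl oxide, computed in the gas phase.

C9-S1 and O3-H1 are the two new bonds on the product side, and S1-H1 is gone. H1 passes from S1 to O3. C9-O4 drops to a single bond.

What is the carbonyl oxide on the left? It is a four-membered carbon ring made up of C9 and three methylene groups. C9 bears no hydrogen, and two of the methylene groups are its ring neighbours. Its double bond runs to O4, which has a formal positive charge, and O4 is joined to O3, which has a formal negative charge.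

What does the thiol bring to C9 and O3? Its sulfur atom, S1, carries H1 and a tert-butyl group.

What stands on the right? It is one molecule with no formal charges. C9 now has four neighbours: S1, O4 and the two ring carbons. The sulfur atom links C9 to the tert-butyl group, and O3 with H1 completes a hydroperoxy group on O4.

The comparison is of electronic energies in the gas phase; one set of geometries, optimised at B3LYP-D3(BJ)/def2-SVP, serves both levels; reaction energies are differences between the separate, relaxed molecules of the two sides.

For this step the calculation gives a reaction energy of -47.2 kcal/mol at B3LYP-D3(BJ)/def2-SVP and of -41.0 kcal/mol at B3LYP-D3(BJ)/def2-TZVP, a shift of +6.2 kcal/mol.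

Within the class, over 92 counted steps, shifts run from +5.2 kcal/mol to +7.4 kcal/mol in eight cases of ten, with a median of +6.0 kcal/mol; among those counted, this step lies inside that span.

On a further step of the class, the class's rule gives that step's reaction energy at B3LYP-D3(BJ)/def2-TZVP as the one at B3LYP-D3(BJ)/def2-SVP plus 6.0 kcal/mol, allowing 1.4 kcal/mol (how far that span reaches from its median); the margin is on the shift between the two levels alone, not on how accurate either level is.

This step by the rule: -47.2 kcal/mol plus 6.0 kcal/mol comes to -41.2 kcal/mol, against -41.0 kcal/mol at B3LYP-D3(BJ)/def2-TZVP, 0.2 kcal/mol away, inside the margin; the rule aside, 6.2 kcal/mol separates the value at B3LYP-D3(BJ)/def2-SVP from the value at B3LYP-D3(BJ)/def2-TZVP.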